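How high is the climb to this ring? I start from the drawing: `Cl[C:6]#[N+:5][O-:4].N#CC[N:8]=[CH2:1]>>N#CC[N:8]1[C:6](Cl)=[N:5][O:4][CH2:1]1`. The step drawn here, read from left to right, is a 1,3-dipolar cycloaddition of a nitrile oxide to an imine. Partner A is `[O-:4][N+:5]#[C:6]Cl`, which bears O4, N5 and C6, and partner B is `[CH2:1]=[N:8]CC#N`, which bears C1 and N8.

I go through the labels. C6 carries the chlorine and is joined to N5, and N5 is joined to O4. C1 is a methylene end, double-bonded to N8. N8 also carries a methylene group that bears the cyano group. Two bonds form: C6-N8 and O4-C1. C6, N5, O4, C1 and N8 then make a ring of five atoms. N8-C1 drops to a single bond. C6-N5 is drawn triple in partner A and double in the product.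

Now the transition state. How long are the new bonds there? The optimised structure has 2.10 Å for C6-N8 and 2.38 Å for O4-C1 at the transition state. For scale, I set beside them C6-N8 at 1.39 Å at the product end of the path and O4-C1 at 1.42 Å.

I need bond orders next. Charges are IAO charges and bond orders are Wiberg bond orders in the IAO basis, at B3LYP-D3(BJ)/def2-SVP. How far has each new bond come? The computed structure carries a C6-N8 bond order of 0.28 at the transition state and an O4-C1 bond order of 0.19. C6-N8 has covered 25% of the way to its product bond order, and O4-C1 has covered 19% of the way to its product bond order. On average the two forming bonds stand at 22% of their change in bond order. What about the two drawn multiple bonds? I note a C6-N5 bond order of 2.07 and an N8-C1 bond order of 1.74. So where on the path am I? The transition state is early, and the path has a single stage.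

Which partner gives electrons? Partner B has given up 0.04 e of charge at the transition state, and partner A has taken up 0.04 e of charge at the transition state.

Now the energy. Unless something else is named, an energy here is an enthalpy at ωB97M-V/def2-TZVP on geometries from B3LYP-D3(BJ)/def2-SVP in the gas phase, and a barrier is counted from the complex of the two partners. How high is the climb, then? The calculation gives a barrier of 12.1 kcal/mol in enthalpy above the complex of the two partners at ωB97M-V/def2-TZVP//B3LYP-D3(BJ)/def2-SVP in the gas phase.

What does it cost to bend each partner into shape, and what comes back? The 14.4 kcal/mol of electronic energy to distort partner A, the 2.1 kcal/mol of electronic energy to distort partner B and the electronic interaction energy of -11.7 kcal/mol between them add up to the barrier of 4.8 kcal/mol in electronic energy above the separated molecules at B3LYP-D3(BJ)/def2-SVP in the gas phase.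

Where does the step end? I close the ring with a reaction energy of -47.7 kcal/mol in enthalpy between the minima at the two ends of the path at ωB97M-V/def2-TZVP//B3LYP-D3(BJ)/def2-SVP in the gas phase.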